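`CCS/[CH:3]=[CH:5]/[CH:1]=[CH2:2].N#C/[CH:4]=[CH:9]\C#N`

Six carbon atoms make up the ring in which the bonds change: C2, C1, C5 and C3 of the diene `[CH2:2]=[CH:1]/[CH:5]=[CH:3]/SCC`, and C4 and C9 of the alkene `N#C/[CH:4]=[CH:9]\C#N`. C2-C4 forms and C3-C9 forms, which closes the ring. C2-C1 drops to a single bond, C5-C3 drops to a single bond, C4-C9 drops to a single bond, and C1-C5 rises to a double bond. The ethylthio group stands on C3, and C4 and C9 carry one cyano group each. The product is `CCS[C@@H]1C=CC[C@@H](C#N)[C@H]1C#N`, and the saddle point located is the exo one.

How high is the barrier of this step, and which number is meant by that word? A convention comes first: barriers are counted from the separated molecules; unless something else is named they are given in electronic energy, in the gas phase, at ωB97M-V/def2-TZVP//B3LYP-D3(BJ)/def2-SVP. In that convention the saddle point stands for a 14.5 kcal/mol barrier in electronic energy above the separated molecules at ωB97M-V/def2-TZVP//B3LYP-D3(BJ)/def2-SVP in the gas phase.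

What does the zero-point energy do to it? The computed value is a 16.3 kcal/mol barrier in electronic energy with zero-point energy above the separated molecules at ωB97M-V/def2-TZVP//B3LYP-D3(BJ)/def2-SVP in the gas phase.

And the thermal terms of the enthalpy? With them the calculation arrives at a 15.5 kcal/mol barrier in enthalpy above the separated molecules at ωB97M-V/def2-TZVP//B3LYP-D3(BJ)/def2-SVP in the gas phase.

What becomes of the number as a free energy? The harmonic treatment leads to a 29.6 kcal/mol barrier in free energy (harmonic, 1 atm) above the separated molecules at ωB97M-V/def2-TZVP//B3LYP-D3(BJ)/def2-SVP in the gas phase. According to the frequencies, going from electronic energy to free energy (harmonic, 1 atm) at B3LYP-D3(BJ)/def2-SVP in the gas phase raises the barrier, counted from the separated molecules, by 15.2 kcal/mol.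

How are the softest vibrations to be handled? In the treatment after Grimme the entropy of every vibration lies between that of a harmonic oscillator and that of a free rotor, closer to the rotor the softer the vibration is, while zero-point energy and enthalpy stay harmonic. For this step the outcome is a 30.2 kcal/mol barrier in free energy (low modes after Grimme, 1 atm) above the separated molecules at ωB97M-V/def2-TZVP//B3LYP-D3(BJ)/def2-SVP in the gas phase.

Which standard state is meant? Changing it leaves a 28.3 kcal/mol barrier in free energy (low modes after Grimme, 1 M) above the separated molecules at ωB97M-V/def2-TZVP//B3LYP-D3(BJ)/def2-SVP in the gas phase.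

What do other levels of theory make of the same geometries? Side by side, with the saddle point and the minima on both sides kept as optimised at B3LYP-D3(BJ)/def2-SVP, the barrier in electronic energy above the separated molecules in the gas phase comes to 7.5 kcal/mol at B3LYP-D3(BJ)/def2-SVP, 7.0 kcal/mol at B3LYP-D3(BJ)/6-31G(d), 11.3 kcal/mol at M06-2X/6-311+G(d,p), 11.8 kcal/mol at ωB97X-D/def2-SVP and 14.5 kcal/mol at ωB97M-V/def2-TZVP. Taken one at a time, set against B3LYP-D3(BJ)/def2-SVP, B3LYP-D3(BJ)/6-31G(d)//B3LYP-D3(BJ)/def2-SVP moves the barrier, counted from the separated molecules, by 0.4 kcal/mol, which counts as about the same, both in electronic energy in the gas phase. For the next one, set against B3LYP-D3(BJ)/def2-SVP, M06-2X/6-311+G(d,p)//B3LYP-D3(BJ)/def2-SVP raises the barrier, counted from the separated molecules, by 3.8 kcal/mol, both in electronic energy in the gas phase. Finally, set against B3LYP-D3(BJ)/def2-SVP, ωB97X-D/def2-SVP//B3LYP-D3(BJ)/def2-SVP raises the barrier, counted from the separated molecules, by 4.3 kcal/mol, both in electronic energy in the gas phase.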